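The forecaster saw the drawn structures, the bonds that change, the level, the medium and the question put to it, and it saw no number of the calculation. Partner A is `C[CH:9]=[C:7]=O`, which bears C7 and C9, and partner B is `N#Cc1cccc([CH:5]=[O:3])c1`, which bears O3 and C5. In partner A, a ketene, C7 is the central carbon, with its oxygen attached by a double bond, and C9 is the terminal carbon, which bears the methyl group. In partner B, an aldehyde, C5 and O3 make up the carbonyl group, and C5 stands on a benzene ring that carries a cyano group in the meta position. The bonds C9-C5 and C7-O3 form, while C9-C7 and C5-O3 each drop to a single bond. The product carries a four-membered ring with one ring oxygen.

The forecaster reasoned that the lone pair of the aldehyde oxygen O3 would attack the electrophilic carbon C7. It expected the two new bonds to form in one concerted but strongly asynchronous event. C7-O3 should be well advanced at the transition state, while C9-C5 should remain very long. The forecaster thought that the meta cyano group would make C5 a better electrophile toward C9 and O3 a poorer nucleophile toward C7. It reasoned that these effects should roughly cancel in an uncatalyzed gas-phase process, and that the barrier should be close to that of a plain aromatic aldehyde with a monosubstituted ketene. The forecaster judged that bringing two molecules together would add an entropic cost to that barrier. The forecaster concluded that the transition state would be central overall because the ring closure would still be incomplete.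

The optimised structure has a C9-C5 distance of 2.55 Å at the transition state; the forecast of 2.40 Å for C9-C5 came out 0.15 Å too short, which counts as a hit. For the carbon-oxygen bond of the ring, the same structure has a C7-O3 distance of 1.64 Å; the forecast of 1.75 Å for C7-O3 came out 0.11 Å too long, which counts as a hit. The closed ring has a C9-C5 distance of 1.55 Å at the product end of the path and a C7-O3 distance of 1.37 Å.

Bond orders are Wiberg bond orders in the IAO basis and charges are IAO charges, at B3LYP-D3(BJ)/def2-SVP. The two forming bonds stand at C9-C5 with a bond order of 0.25 at the transition state and C7-O3 with a bond order of 0.57. The remaining two bonds stand at C9-C7 with a bond order of 1.38 and C5-O3 with a bond order of 1.38. C9-C5 has covered 26% of the way to its product bond order, and C7-O3 has covered 55% of the way to its product bond order. The two forming bonds have made 40% of their change in bond order on average. On the position along the path, the blind forecast that the transition state would be central holds: this is a central transition state.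

Partner A has taken up 0.06 e of charge at the transition state, and partner B has given up 0.06 e of charge at the transition state. Atom by atom, O3 carries a charge of -0.39 e on O3 at the reactant end of the path and then a charge of -0.33 e on O3 at the transition state. C5 carries a charge of 0.25 e on C5 at the reactant end of the path and then a charge of 0.18 e on C5 at the transition state.

The energies of the step remain. Barriers are counted from the separated molecules; unless something else is named they are given in free energy (low modes after Grimme, 1 atm), in the gas phase, at ωB97M-V/def2-TZVP//B3LYP-D3(BJ)/def2-SVP. For the two partners at the transition state, the 23.8 kcal/mol of electronic energy to distort partner A, the 5.3 kcal/mol of electronic energy to distort partner B and the electronic interaction energy of -12.7 kcal/mol between them add up to the barrier of 16.4 kcal/mol in electronic energy above the separated molecules at B3LYP-D3(BJ)/def2-SVP in the gas phase. Going from the gas phase to the SMD (solvation model based on density) continuum model of acetonitrile at B3LYP-D3(BJ)/def2-SVP, in electronic energy, lowers the barrier, counted from the separated molecules, by 1.6 kcal/mol. Going from the gas phase to the SMD (solvation model based on density) continuum model of toluene at B3LYP-D3(BJ)/def2-SVP, in electronic energy, moves the barrier, counted from the separated molecules, by 0.3 kcal/mol, which counts as about the same. The whole step carries a -14.0 kcal/mol reaction energy in free energy (low modes after Grimme, 1 atm) between the separate, relaxed molecules of the two sides at ωB97M-V/def2-TZVP//B3LYP-D3(BJ)/def2-SVP in the gas phase. The height of the barrier comes next. Keeping the structures of the saddle point and of the minima on both sides as B3LYP-D3(BJ)/def2-SVP gave them, the barrier in free energy (low modes after Grimme, 1 atm) above the separated molecules in the gas phase is 30.9 kcal/mol at B3LYP-D3(BJ)/def2-SVP, 30.3 kcal/mol at B3LYP-D3(BJ)/6-31G(d), 37.9 kcal/mol at ωB97X-D/6-311+G(d,p), 38.1 kcal/mol at ωB97X-D/def2-TZVP and 37.5 kcal/mol at ωB97M-V/def2-TZVP. The blind forecast of 28.0 kcal/mol for the barrier in free energy (low modes after Grimme, 1 atm) above the separated molecules at ωB97M-V/def2-TZVP//B3LYP-D3(BJ)/def2-SVP in the gas phase came out 9.5 kcal/mol too low.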